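In `C=C(C)[N+:9](C)([O-:2])[CH3:8]>>C=C(C)[N:9](C)[O:2][CH3:8]`, with C8-O2 to be made and C8-N9 to be broken, what barrier does the step carry, and what margin belongs to a further step of its class? The class of this step gathers steps that start from one molecule, drawn from a public data set and recomputed at one level, in each of which, as here, a carbon-oxygen bond forms and a carbon-nitrogen bond breaks. The sorting looks at the changing bonds and at which of them share an atom, at nothing beyond in the molecule; the members hold up to 10 non-hydrogen atoms.

The two changing bonds share C8, a methyl carbon with three hydrogens, which in the reactant is bonded to N9 alone. The reactant is a neutral amine oxide of seven non-hydrogen atoms, drawn with two opposite formal charges on neighbouring atoms. N9 bears the formal positive charge and four substituents: O2, C8, a second methyl group, and an isopropenyl group, attached through the alkene carbon that also holds a methyl group and a terminal methylene. O2 bears the formal negative charge and is bonded to N9 alone. N9 and O2 share a bond, and C8 is bonded to one of these two atoms in the reactant and to the other in the product. Reactant and product each contain five carbons, one nitrogen and one oxygen, so the step is an isomerisation of one molecule. In the product, the new C8-O2 bond makes a methoxy group on N9: O2 now bears C8 and N9 and no formal charge, and N9 now bears three substituents and no formal charge.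

One level throughout, B3LYP-D3(BJ)/def2-SVP, geometries and harmonic frequencies included; 298.15 K, an ideal gas at 1 atm; in this class one molecule passes through the saddle point; each barrier is taken from the minimum at the reactant end of the path. The Gibbs free energy of activation is the electronic barrier plus the changes in zero-point energy and thermal enthalpy, plus the entropy term, which is minus the temperature times the change in entropy. In electronic energy the barrier is 51.9 kcal/mol, in free energy 49.9 kcal/mol: this step's correction comes to -2.0 kcal/mol. By itself the entropy term is -0.1 kcal/mol: on one molecule's way to the saddle point, translation and nearly all rotation stay as they were. The class is counted over 137 steps: their median correction is -2.3 kcal/mol, and four in five of them fall between -3.4 kcal/mol and -0.6 kcal/mol; the step told here lies inside that range. With 2.3 kcal/mol taken off, the electronic barrier met the barrier in free energy within 1.7 kcal/mol in at least four of five counted steps; the same serves for a further step of the class. Here: 49.6 kcal/mol with the median correction, 49.9 kcal/mol by the calculation: 0.3 kcal/mol apart, inside the margin.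

How often such an estimate holds was counted on some computed cases of the class; for further cases it may hold less often.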